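In `C/[N+:4]([CH2-:9])=[CH:7]/[C:3](C)=O.CN(C)[CH:5]=[CH2:8]>>CN(C)[C@H:5]1[CH2:9][N:4](C)[C@@H:7]([C:3](C)=O)[CH2:8]1`, two bonds have to be made, C7-C8 and C9-C5, and C8-C5 drops to a single bond. The step drawn here, read from left to right, is a 1,3-dipolar cycloaddition of an azomethine ylide to an alkene. The ylide has its reacting ends at C9 and C7, with N4 between them. C9 is a methylene carbon with a formal negative charge. N4 carries a methyl group, a formal positive charge and a double bond to C7. C7 bears one hydrogen and an acetyl group, joined through C3. The alkene is a vinyl unit: C8 is its terminal methylene carbon, and C5 bears one hydrogen and a dimethylamino group. The product is a saturated five-membered ring running N4, C9, C5, C8, C7, neutral as drawn, with a single bond between N4 and C7. C5 and C7 are stereocentres in the product, each drawn with a defined configuration. A barrier is counted from the separated molecules; every barrier here is an electronic energy at B3LYP-D3(BJ)/def2-SVP; the structures are the gas-phase ones throughout, and a solvent model is laid on them in single-point calculations. This step's barrier stands at 6.5 kcal/mol in the gas phase and at 10.3 kcal/mol in a conductor-like polarizable continuum model of acetonitrile; that makes a shift of +3.8 kcal/mol. Across the 168 steps counted in this class, the shifts centre on a median of +2.4 kcal/mol, with eight of ten inside +1.6 kcal/mol to +3.5 kcal/mol; this step belongs to those counted and lies above that span. Where a further step of this class comes in, add 2.4 kcal/mol to its barrier in the gas phase to estimate the one in the conductor-like model of acetonitrile; the margin on that is 1.1 kcal/mol, the span's greatest distance from the median; the margin is on the shift alone, not on how true the continuum model is. For the step at hand, 6.5 kcal/mol plus 2.4 kcal/mol gives 8.9 kcal/mol; the calculation in the conductor-like model of acetonitrile gives 10.3 kcal/mol, so that 1.4 kcal/mol lies between the two, outside the margin; without the 2.4 kcal/mol of the rule the gap is 3.8 kcal/mol.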